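`c1coc(/[CH:7]=[CH:6]/[CH:5]=[CH2:3])c1.c1coc(C[CH:1]=[O:8])n1`

One group separates the two reactions: the substituent on C7 of the diene is a 2-furyl ring in `C=C/C=C/c1ccco1` and a methylthio group in `C=C/C=C/SC`. The partner in both is the aldehyde `O=CCc1ncco1`, and the rest of the diene is identical. For the 2-furyl member the step is drawn as `c1coc(/[CH:7]=[CH:6]/[CH:5]=[CH2:3])c1.c1coc(C[CH:1]=[O:8])n1>>c1coc([C@@H:7]2[CH:6]=[CH:5][CH2:3][C@@H:1](Cc3ncco3)[O:8]2)c1`. C3 at one end of the diene bonds to the carbonyl carbon C1, and C7 at the other end bonds to the carbonyl oxygen O8, so a six-membered ring closes, with a double bond left between C5 and C6, while C3-C5, C6-C7 and C1-O8 drop from double to single bonds. The varied group stands directly on C7, an atom that gains a bond in this step.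

What does exchanging this group do to the barrier? Which of the two new bonds has come further in each member, and what charge sits on C7? Energies are given in electronic energy at ωB97M-V/def2-TZVP//B3LYP-D3(BJ)/def2-SVP in the gas phase and a barrier is counted from the separated molecules, unless something else is named. The members are compared by their exo transition states, and the endo ones are left out. For the exchange of the group on C7, from the 2-furyl member to the methylthio member the barrier in electronic energy above the separated molecules at ωB97M-V/def2-TZVP//B3LYP-D3(BJ)/def2-SVP in the gas phase goes down by 6.9 kcal/mol, from 23.6 kcal/mol to 16.7 kcal/mol.

Now the transition states, each taken on its own. Bond orders are Wiberg bond orders in the IAO basis and charges are IAO charges, at B3LYP-D3(BJ)/def2-SVP. The bond at the substituted carbon is C7-O8, and its partner in the ring closure is C3-C1. Of these two bonds, C3-C1 is further along than C7-O8 at the transition state of the 2-furyl member, and at the transition state of the methylthio member, C3-C1 is further along than C7-O8. At the carbon bearing the group itself, the charge on C7 at the transition state of the methylthio member, -0.13 e, is more negative than that at the transition state of the 2-furyl member, -0.03 e. The opposite terminus of the diene shows a charge of -0.29 e on C3 at the transition state of the 2-furyl member, beside a charge of -0.31 e on C3 at the transition state of the methylthio member. For the remaining measures of the saddle point, the two members are about the same in the mean share of their change in bond order that the two forming bonds have made, the charge on C1, the charge on O8 and the synchronicity, all at the transition state. As for the position along the path, the transition state is early in both members.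

Where does the step end? The reaction energy in electronic energy between the separate, relaxed molecules of the two sides at ωB97M-V/def2-TZVP//B3LYP-D3(BJ)/def2-SVP in the gas phase for the methylthio member, -32.5 kcal/mol, is lower than that for the 2-furyl member, -26.1 kcal/mol. One last comparison takes up the two barriers again: the barrier in electronic energy above the separated molecules at B3LYP-D3(BJ)/def2-SVP in the gas phase for the 2-furyl member, 18.2 kcal/mol, is higher than that for the methylthio member, 10.1 kcal/mol.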